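`C/[N:1]=[C:3](\C)[O:6][c:2]1cccc(C(=O)C(F)(F)F)c1>>C[N:1]([C:3](C)=[O:6])[c:2]1cccc(C(=O)C(F)(F)F)c1`

`COC(=O)c1ccc[c:2]([O:6]/[C:3](C)=[N:1]/C)c1>>COC(=O)c1ccc[c:2]([N:1](C)[C:3](C)=[O:6])c1`

Taken from left to right as drawn, each of the two reactions is a Chapman rearrangement.

Both reactions share one reacting unit on a benzene ring. On the left-hand side, the ring carbon C2 carries O6, O6 is joined to C3, and C3, which bears a methyl group, is double-bonded to N1, which bears a methyl group of its own; each reactant is an aryl imidate. On the right-hand side stands a tertiary amide: N1 is bonded to C2, to its methyl group and to C3, and O6 is the carbonyl oxygen on C3. The right-hand side has the new bond C2-N1, which the left-hand side lacks, and the bond C2-O6 is lost. O6-C3 rises to a double bond, and C3-N1 drops to a single bond. The one group that is changed is a ring substituent joined through its own carbonyl carbon: the trifluoroacetyl member has a trifluoromethyl group on that carbon, and the methoxycarbonyl member has a methoxy group there. This substituent stands meta to C2 on both sides of each reaction, with one ring carbon between C2 and the ring carbon that bears it. It therefore sits neither on an atom whose bonds change nor next to one. C2 carries O6 in the meta relation on the left-hand side and N1 in that relation on the right-hand side.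

What is compared throughout is the reaction energy at B3LYP-D3(BJ)/def2-SVP in the gas phase; both reaction energies are defined alike: the difference between the reactant and the product, each at its lowest located minimum, with the left-hand side subtracted; the four numbers rest on the structures optimised at B3LYP-D3(BJ)/def2-SVP, on which the harmonic frequencies are computed at the same level; a difference of 1.0 kcal/mol or less is too close to call; above that, the lower reaction energy is the more negative or less positive one; the conditions behind a free energy are an ideal gas at 1 atm for each molecule, and 298.15 K. The reaction energies in electronic energy are -19.3 kcal/mol (the trifluoroacetyl member) and -20.6 kcal/mol (the methoxycarbonyl member); the methoxycarbonyl member's reaction energy is the lower of the two, by 1.3 kcal/mol. Taken in free energy, the reaction energy is -16.5 kcal/mol in the trifluoroacetyl member's case and -19.7 kcal/mol in the methoxycarbonyl member's; the methoxycarbonyl member's reaction energy is the lower of the two, by 3.2 kcal/mol. The difference, the methoxycarbonyl member's reaction energy less the trifluoroacetyl member's, is itself a reaction energy: that of a formal exchange, the methoxycarbonyl member's reaction run forwards and the trifluoroacetyl member's run backwards. As the kind of energy changes, the trifluoroacetyl member's reaction energy shifts by +2.8 kcal/mol, the methoxycarbonyl member's by +0.9 kcal/mol; the difference was -1.3 kcal/mol and becomes -3.2 kcal/mol: a change of 1.9 kcal/mol. For 178 counted pairs from 132 reactions of the class, this change of the kind of energy shifts a reaction energy by 1.0 kcal/mol and the difference within a pair by 0.5 kcal/mol, median sizes; in eight pairs out of ten the difference changes by at most 0.9 kcal/mol; a lower member is named in electronic energy in 67 pairs; in free energy that member stays lower in 55, gives way in none, and the call is too close in 12; the pairs counted for the class include this pair. Given a further pair from this class, no correction is applied: the difference in electronic energy is taken over in free energy, and eight times out of ten that misses by 0.9 kcal/mol or less; of the 67 ranked pairs the ranking survives in 55; a difference changes by 0.5 kcal/mol in the median, a reaction energy on its own shifts by 1.0 kcal/mol: at least twice as much; the counts compare one setting with the other and give no verdict on the harmonic treatment. This pair's own difference changes by 1.9 kcal/mol between the two settings, outside the rule's 0.9 kcal/mol; in electronic energy as in free energy, the lower reaction energy belongs to the methoxycarbonyl member.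

How often such an estimate holds was counted on some computed cases of the class; for further cases it may hold less often.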